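`C[N-:1][N+:8]#[C:3]C(F)(F)F.CC(=O)OC[C:2]#[C:9]C>>CC(=O)OC[c:2]1[c:3](C(F)(F)F)[n:8][n:1](C)[c:9]1C`

`C[N-:1][N+:8]#[C:3]C(F)(F)F.COC(OC)[C:2]#[C:9]C>>COC(OC)[c:2]1[c:3](C(F)(F)F)[n:8][n:1](C)[c:9]1C`

Taken from left to right as drawn, each of the two reactions is a 1,3-dipolar cycloaddition of a nitrile imine to an alkyne.

The acetoxymethyl member and the dimethoxymethyl member start from the same nitrile imine. In it, N1 carries a methyl group and the formal negative charge, N8 carries the formal positive charge, and a triple bond joins N8 to C3, which bears a trifluoromethyl group. Beside it on each left-hand side stands an alkyne whose triple bond joins C2 and C9, and C9 carries a methyl group. Each right-hand side is a single neutral molecule with a five-membered ring of C2, C3, N8, N1 and C9. Two bonds are new there, C3-C2 and N1-C9, and they close the ring. Every atom pair bonded on the left-hand side stays bonded on the right-hand side, so none breaks. The formal charges on N1 and N8 are gone, and C3-N8 and C2-C9, each drawn as a triple bond on the left-hand side, are drawn as double bonds of the ring on the right-hand side. The one group that is changed stands on C2: an acetoxymethyl group in the acetoxymethyl member, a dimethoxymethyl group in the dimethoxymethyl member. On the left-hand side it sits directly on this alkyne carbon, an end of the new bond C3-C2. On the right-hand side it sits on the same atom, now a ring carbon between C3 and C9. The carbon of the group bound to C2 carries one oxygen in the acetoxymethyl group and two in the dimethoxymethyl group.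

Only the medium changes; the reaction energies stay electronic and at B3LYP-D3(BJ)/def2-SVP; two reaction energies within 1.0 kcal/mol of each other are too close to call; otherwise the more negative one is named as the lower; a reaction energy is, for both members, the difference between the separate, relaxed molecules of the two sides, left-hand side subtracted from right-hand side; reactants and products keep their gas-phase structures, and the solvent model is applied to these in a single-point calculation.

In the gas phase, -119.5 kcal/mol is computed as the reaction energy of the acetoxymethyl member, -120.4 kcal/mol as that of the dimethoxymethyl member; the two differ by 0.9 kcal/mol: too close to call.

The reaction energies in a conductor-like polarizable continuum model of acetonitrile are -118.0 kcal/mol (the acetoxymethyl member) and -119.2 kcal/mol (the dimethoxymethyl member): the dimethoxymethyl member is lower in reaction energy by 1.2 kcal/mol.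

The dimethoxymethyl member's reaction energy less the acetoxymethyl member's equals the energy of an exchange on paper, in which the dimethoxymethyl member's reaction runs forwards and the acetoxymethyl member's backwards.

Between the gas phase and the conductor-like model of acetonitrile the shifts in reaction energy are +1.5 kcal/mol for the acetoxymethyl member, +1.2 kcal/mol for the dimethoxymethyl member; the difference was -0.9 kcal/mol and becomes -1.2 kcal/mol: a change of 0.3 kcal/mol.

From 136 reactions of this class 114 pairs were formed and counted: the median sizes are 1.3 kcal/mol for the shift of a reaction energy and 0.6 kcal/mol for the change of a difference; in eight pairs out of ten the change stays at 1.2 kcal/mol or less; of 87 pairs with a lower member in the gas phase, that member is still the lower in the conductor-like model of acetonitrile in 80, the other one in none, and the call is too close in 7; this pair is one of the pairs counted for the class.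

If a further pair from the class is to be judged, the difference in the conductor-like model of acetonitrile can be put equal to the one in the gas phase, a rule that is off by 1.2 kcal/mol or less eight times out of ten; in 80 of the 87 ranked pairs the lower member stays the same; one reaction energy alone shifts by 1.3 kcal/mol in the median, at least double the 0.6 kcal/mol of a difference; whether the continuum model is right in itself, these counts do not say.

Carried over unchanged, this pair's difference would be off by 0.3 kcal/mol, within the 1.2 kcal/mol allowed; the call is too close in the gas phase; in the conductor-like model of acetonitrile the lower reaction energy belongs to the dimethoxymethyl member.

How often such an estimate holds was counted on some computed cases of the class; for further cases it may hold less often.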